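In the reaction as drawn, `COC(OC)/[CH:7]=[CH:5]/[CH2:8][S@:3](C)=[O:9]>>COC(OC)[C@@H:7]([CH:5]=[CH2:8])[O:9][S:3]C`, a carbon bearing two methoxy groups sits on C7, while a methyl group and O9 sit on S3.

The step drawn here, read from left to right, is a [2,3]-sigmatropic rearrangement of an allylic sulfoxide or selenoxide (the Mislow-Evans type).

What is the molecule on the left? It is an open chain with no ring. The methoxy-bearing carbon is joined to C7, and C7 and C5 share a double bond and carry one hydrogen each. C5 is joined to the methylene carbon C8, and C8 is joined to S3, the sulfoxide sulfur, which is drawn as a stereocentre.

What is the molecule on the right? It is a sulfenate ester, also open-chained, in which O9 stands between S3 and C7. C7 carries one hydrogen, the methoxy-bearing carbon, O9 and C5, and it is drawn as a stereocentre. C5 and C8 make up a vinyl group on C7, with C8 as its methylene end.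

Which bonds are new on the product side, and which are gone? C7-O9 forms and C8-S3 breaks. C5-C8 rises to a double bond. C7-C5 drops to a single bond, and S3-O9 drops to a single bond as well.

All energies are electronic energies in the gas phase; by reaction energy is meant the difference between the reactant and the product, each at its lowest located minimum; the geometries come from B3LYP-D3(BJ)/def2-SVP and stay the same at both levels. This step's reaction energy is -8.4 kcal/mol at B3LYP-D3(BJ)/def2-SVP and 1.5 kcal/mol at ωB97M-V/def2-TZVP: the reaction energy shifts by +9.9 kcal/mol; the reaction energy's sign turns between the two levels. Over 139 counted steps of this class, the median shift is +8.8 kcal/mol and eight of ten fall between +2.1 kcal/mol and +10.7 kcal/mol; among those counted, this step lies inside that span. With a further step of this class in hand, its reaction energy at B3LYP-D3(BJ)/def2-SVP plus 8.8 kcal/mol stands for the one at ωB97M-V/def2-TZVP, give or take 6.7 kcal/mol (how far the span above reaches from its median); the margin is on the shift between the two levels alone, not on how accurate either level is. Worked on this step, -8.4 kcal/mol plus 8.8 kcal/mol makes 0.4 kcal/mol; at ωB97M-V/def2-TZVP the calculation gives 1.5 kcal/mol, 1.1 kcal/mol away, inside the margin.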